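Read from its left side, the reaction `C[N+:3](=[CH2:6])[C-:7](C1CC1)[CH:1]=[C:9](C)[CH3:2]>>C[N:3]([CH3:6])/[C:7](C1CC1)=[CH:1]\[C:9](C)=[CH2:2]` starts at a positively charged nitrogen, N3, which carries a methyl group and is doubly bonded to the methylene carbon C6. Its third neighbour is C7, the carbon with the formal negative charge. C7 bears a cyclopropyl ring and the vinyl carbon C1. C1 is doubly bonded to C9, and C9 holds two methyl groups. One of these methyl carbons is C2, and it carries the hydrogen H2.

What must change between the two sides? On the right, the former H2 stands on C6, and C6 has become a methyl group on the nitrogen, so H2-C2 breaks and H2-C6 forms. The drawing also moves the double bonds: N3-C6 drops to a single bond, C9-C1 drops to a single bond, C1-C7 rises to a double bond, and C2-C9 rises to a double bond. The cyclopropyl ring stands on C7 on both sides.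

As drawn, from left to right, this step is a [1,6] shift of hydrogen from a methyl group, cis to the dipole on the far carbon of the vinyl group, to the methylene end of a vinyl azomethine ylide, giving an N-methyl-1-aminodiene.

At which level were the structures found? The saddle point and the minima on both sides were optimised at B3LYP-D3(BJ)/def2-SVP in the gas phase. Two other levels, B3LYP/6-31G(d) and ωB97X-D/6-311+G(d,p), are single points on those structures. That leaves three open questions: by what amount does the barrier differ between levels, how high is it at each, and where does the product lie relative to the reactant?

Take the differences in barrier. Energies are given in electronic energy at B3LYP-D3(BJ)/def2-SVP in the gas phase and a barrier is counted from the reactant at its lowest located minimum, unless something else is named. For the hybrid level with the small basis set, the comparison runs as follows in the calculation: with B3LYP-D3(BJ)/def2-SVP as the reference, B3LYP/6-31G(d)//B3LYP-D3(BJ)/def2-SVP moves the barrier, counted from the reactant at its lowest located minimum, by no more than 0.7 kcal/mol, in electronic energy in the gas phase: the two values count as about the same (this shift includes the effect of dropping the dispersion correction). For the remaining level, with B3LYP-D3(BJ)/def2-SVP as the reference, ωB97X-D/6-311+G(d,p)//B3LYP-D3(BJ)/def2-SVP gives a barrier, counted from the reactant at its lowest located minimum, that is 1.7 kcal/mol higher, in electronic energy in the gas phase.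

How high is the barrier to carrying H2 across from C2 to C6? Keeping the structures of the saddle point and of the minima on both sides as B3LYP-D3(BJ)/def2-SVP gave them, the barrier in electronic energy above the reactant at its lowest located minimum in the gas phase is 5.5 kcal/mol at B3LYP-D3(BJ)/def2-SVP, 6.2 kcal/mol at B3LYP/6-31G(d) and 7.2 kcal/mol at ωB97X-D/6-311+G(d,p).

Now the energy between the two ends of the step, from the ylide to the aminodiene. For the level of the geometries, the calculation has a reaction energy of -20.6 kcal/mol in electronic energy between the reactant and the product, each at its lowest located minimum at B3LYP-D3(BJ)/def2-SVP in the gas phase. One single point on the same minima brings a reaction energy of -21.8 kcal/mol in electronic energy between the reactant and the product, each at its lowest located minimum at B3LYP/6-31G(d)//B3LYP-D3(BJ)/def2-SVP in the gas phase. The other brings a reaction energy of -23.9 kcal/mol in electronic energy between the reactant and the product, each at its lowest located minimum at ωB97X-D/6-311+G(d,p)//B3LYP-D3(BJ)/def2-SVP in the gas phase.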